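The first reaction starts from `[H]/[N:14]=[C:13](/[NH:11]N)[C:2](C)(N)[CH2:4]C`, and the full step as drawn is `[H]/[N:14]=[C:13](/[NH:11]N)[C:2](C)(N)[CH2:4]C>>C[CH3:4].C[C@@:2]1(N)[NH:14]/[C:13]1=[N:11]\N`. The second reaction starts from `C[C:7](C)([CH3:5])[CH2:1][CH:10]=O`, and the full step as drawn is `C[C:7](C)([CH3:5])[CH2:1][CH:10]=O>>C[C:7](C)=[CH2:1].O=[CH:10][CH3:5]`.

Take the first starting molecule atom by atom. Its centre is C13, a carbon with three neighbours: N14, C2 and N11. C13 and N14 share a double bond, and N14 carries one unnamed hydrogen, so that end is an imine group. N11 hangs on C13 by a single bond and carries two things: the named hydrogen H11 and a terminal amino group, joined through a nitrogen-nitrogen single bond. C2 is a fully substituted carbon with four neighbours other than hydrogen: C13, a methyl group, an amino group and C4. C4 is the methylene of an ethyl group, and the methyl end of that ethyl group stays unlabelled. The molecule holds nine heavy atoms, five carbons and four nitrogens, and it has no ring. Counting bonds to hydrogen off the drawing gives fourteen: three on the methyl group at C2, two on the amino group at C2, five on the ethyl group, one on N14, one on N11 and two on the terminal amino group.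

What has to happen to reach the products? Six bonds change, and they run round one closed path. N11-H11 breaks and C4-H11 forms, which moves H11 from a nitrogen to a carbon. C2-C4 breaks and C2-N14 forms, which takes the ethyl group off C2 and puts N14 in its place on that carbon. N11-C13 rises to a double bond and C13-N14 drops to a single bond. The path runs through H11, N11, C13, N14, C2 and C4, and at the transition state the reacting atoms form a ring of six atoms. Two bonds form, two break, and two change order.

Two molecules stand at the end where one stood at the start. The ethyl group, now with the former H11 on C4, has left as ethane, `C[CH3:4]`. The other product, `C[C@@:2]1(N)[NH:14]/[C:13]1=[N:11]\N`, holds a three-membered ring of C2, C13 and N14. C13 carries a double bond to N11 outside that ring, and N11 keeps its terminal amino group. N14 keeps its hydrogen. C2 keeps its methyl group and its amino group. The product drawing marks the configuration at C2, and the starting drawing marks none. Recount: six bonds to hydrogen in ethane, eight in the ring product, fourteen again.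

Now the second starting molecule. It has seven heavy atoms, six carbons and one oxygen, and again no ring. C10 is the carbon of an aldehyde group, with a double bond to the oxygen and one hydrogen. C10 is joined to C1, a methylene, and C1 is joined to C7. C7 is a fully substituted carbon with four carbon neighbours: C1, C5 and two unlabelled methyl groups. C5 is itself a methyl group, and only its label sets it apart from the other two. Read as a chain, that is a tert-butyl group on a methylene on an aldehyde group. Bonds to hydrogen: nine on the three methyl groups, two on C1 and one on C10, twelve in all.

The changes here are fewer to write down. C7-C5 breaks, C1-C10 breaks and C5-C10 forms. C7-C1 rises to a double bond. In the products C5 is bonded to C10 and still carries its three hydrogens. The oxygen keeps its double bond to C10 throughout, and every hydrogen stays on the carbon that held it. The path closes through C5, C7, C1 and C10, and at the transition state the reacting atoms form a ring of four atoms.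

Two molecules stand at the end here too. One is isobutene, `C[C:7](C)=[CH2:1]`, with C7 double-bonded to C1 and the two unlabelled methyl groups still on C7. The other is acetaldehyde, `O=[CH:10][CH3:5]`, with C5 as its methyl group and C10 as its aldehyde carbon. Recount: eight bonds to hydrogen in isobutene, four in acetaldehyde, twelve again.

Side by side, each starting molecule is one open chain, and each has a fully substituted carbon that gives up a carbon group. The first reaction builds a three-membered ring in one product, while the second reaction ends with two open molecules. The first reaction has four nitrogens and the second reaction one oxygen. The closed path of changing bonds counts six atoms in the first reaction and four in the second.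

Going through the atoms at the changing bonds on both drawings, in the first reaction a hydrogen is among the atoms whose bonds form or break, in the second reaction none is; both start from one molecule and end as more than one; the two are paired because their electronic barriers lie within 5.0 kcal/mol, their heavy atoms within three, they share no molecule and are not of one class.

The level is ωB97M-V/def2-TZVP on geometries from B3LYP-D3(BJ)/def2-SVP in the gas phase throughout; each barrier is counted from the minimum at the reactant end of the path. Temperature 298.15 K; zero-point and thermal terms from a frequency calculation at B3LYP-D3(BJ)/def2-SVP.

The barrier of the first reaction, kind by kind, in kcal/mol: 82.3 (electronic energy), 75.9 (with zero-point energy), 76.3 (enthalpy), 75.2 (free energy, harmonic, 1 atm), 75.3 (free energy, low modes after Grimme, 1 M).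

From electronic energy to free energy, the second reaction's barrier in kcal/mol reads 85.1 (electronic energy), 82.7 (zero-point energy added), 82.5 (enthalpy), 83.2 (free energy, harmonic, 1 atm), 83.1 (free energy, low modes after Grimme, 1 M).

From 1 atm to 1 M neither free-energy barrier moves: in each reaction one species becomes one saddle point. What is left of the last step once the standard state is set aside, +0.1 in the first reaction and -0.1 kcal/mol in the second, is the low modes' treatment after Grimme.

The second reaction's barrier is the higher in both: by 2.8 kcal/mol in electronic energy and by 7.8 kcal/mol in free energy (low modes after Grimme, 1 M), a gap wider by 5.0 kcal/mol. Zero-point energy changes the first reaction's barrier less the second's by -4.0, the step to enthalpy by +0.6, the step to free energy by -1.8 and the last step by +0.2 kcal/mol: -5.0 kcal/mol in all, from -2.8 kcal/mol in electronic energy to -7.8 kcal/mol in free energy (low modes after Grimme, 1 M); a plus raises the first reaction's barrier against the second's. No other step moves the gap as far as zero-point energy does; that step leads in 81 of every 100 pairs of this kind (a hydrogen at the changing bonds in one reaction alone; both from one molecule to more than one) drawn as this one is, computed alike, in which one step leads at all; zero-point energy and the step to enthalpy pull against each other. Adding zero-point energy moves the first reaction's barrier by -6.4 and the second reaction's by -2.4 kcal/mol: the first reaction's step is the lower by 4.0 kcal/mol.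

N11-H11 is the bond that ties H11 to the nitrogen standing between C13 and the terminal amino group of the starting molecule. Above 2,500 cm-1 the first reaction has fourteen modes in the reactant and thirteen at the saddle point, the second twelve and twelve; in both the first count equals the number of bonds to hydrogen atoms; N11-H11, the one bond to hydrogen that breaks in the first reaction, stands beside one such mode that is missing at its saddle point; the second reaction has no bond to hydrogen that breaks and keeps every such mode.

On the first drawing the hydrogens sit on carbon and nitrogen, on the second drawing on carbon alone, and the first reaction's zero-point step has -5.1 from the modes above 2,500 cm-1 and -1.3 kcal/mol from all other modes together, the second's +0.4 and -2.8 kcal/mol: the part of the modes above 2,500 cm-1 is the lower in the first reaction, by 5.5 kcal/mol.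

In the first reaction as drawn one hydrogen passes from a nitrogen to a carbon, and the zero-point step is the lower where a hydrogen is among the atoms whose bonds form or break, as in 82 of 100 pairs of this kind; here every pair of the kind is counted, whichever step leads, and only the two zero-point steps are compared.

The modes above 2,500 cm-1 are the stretches of the bonds to hydrogen; in the first reaction the hydrogen whose bond breaks has no such stretch at the saddle point, and that stretch's zero-point energy comes off the barrier; all other modes together take back 1.5 kcal/mol of the 5.5 kcal/mol that the modes above 2,500 cm-1 put between the two zero-point steps.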